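The bonds to be made and broken can be read from the labels of the drawn step: `CC(=O)[C@@:1]1([S@@:4](C)=[O:6])CCCC[CH2:2]1>>CC(=O)[C:1]1=[CH:2]CCCC1.C[S:4][OH:6]`. The step drawn here, read from left to right, is a sulfoxide syn elimination. One bond forms, H2-O6, and two break, H2-C2 and C1-S4. The reactant is a cyclohexane with two groups on the ring carbon C1: an acetyl group and a methyl sulfoxide group, attached through S4. Besides its bond to C1, S4 carries a methyl group and O6. The neighbouring ring carbon C2 carries H2 and one further hydrogen. H2 passes from C2 to O6, C2-C1 rises to a double bond, and S4-O6 drops to a single bond. One product is a cyclohexene with the acetyl group on the alkene carbon C1. The other is methanesulfenic acid, in which S4 is bonded to its methyl group and to O6, and O6 is bonded to the former H2. At the transition state the carbonyl group on C1 is s-trans, with its oxygen on the side of its bond to C1 away from the forming double bond C2-C1. A solvent model enters by single points alone, on the geometries optimised in the gas phase; barriers are told in electronic energy, at B3LYP-D3(BJ)/def2-SVP; every barrier is taken from the reactant at its lowest located minimum. In the gas phase this step's barrier is 24.1 kcal/mol; in a conductor-like polarizable continuum model of toluene it is 24.4 kcal/mol: a change of +0.3 kcal/mol. Across the 106 steps counted in this class, a median shift of +1.1 kcal/mol is found, and a span of +0.4 kcal/mol to +1.6 kcal/mol for eight of ten; this step, itself counted, lies below that span. Should a further step of the class come up, the class's rule gives that step's barrier in the conductor-like model of toluene as the one in the gas phase plus 1.1 kcal/mol; the margin that goes with the estimate is 0.7 kcal/mol, the span's greatest distance from the median; the margin is as wide as the shift scatters in the class and says nothing of a model's accuracy; with 0.7 kcal/mol of margin on 1.1 kcal/mol, eight cases of ten share the sign of the shift, while its size runs from +0.4 kcal/mol to +1.6 kcal/mol. On the present step 24.1 kcal/mol plus 1.1 kcal/mol comes out at 25.2 kcal/mol, beside 24.4 kcal/mol computed in the conductor-like model of toluene, and that leaves 0.8 kcal/mol, outside the margin; with nothing added the gap would be 0.3 kcal/mol: on this step the rule does worse than leaving the barrier as it is. With the geometries unchanged, a better level, ωB97M-V/def2-TZVP, gives this step a gas-phase barrier of 37.6 kcal/mol.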